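The question is which bonds change in the step below, between which atoms, and how its computed barrier stands in its class. In `COC(=O)c1ccc([S@@:2](=O)[O:8][CH2:4][CH:1]=[CH2:7])cc1>>COC(=O)c1ccc([S@:2](=O)([CH2:7][CH:1]=[CH2:4])=[O:8])cc1`, sulfur S2 of the reactant carries a benzene ring, a doubly bound oxygen and the singly bound oxygen O8, and the ring bears a methyl ester group para to S2. The step drawn here, read from left to right, is a [2,3] rearrangement of an allyl sulfinate to an allyl sulfone.

In the reactant, O8 is bonded to the methylene carbon C4, C4 is bonded to C1, which bears one hydrogen, and C1 is joined by a double bond to the methylene end C7. S2 is drawn as a stereocentre. C7-S2 forms, joining the methylene end of the alkene to sulfur. C4-O8 breaks, and the allyl chain leaves oxygen. C7-C1 drops to a single bond, C1-C4 rises to a double bond, and O8-S2 rises to a double bond. At the saddle point the reacting atoms S2, O8, C4, C1 and C7 form a ring of five atoms. In the product, S2 carries the benzene ring, two doubly bound oxygens and C7, and it is drawn with no stereocentre. The allyl chain now hangs from sulfur by C7, and C4 is the methylene end of the alkene.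

Every barrier here is an electronic energy at B3LYP-D3(BJ)/def2-SVP; the geometries are those optimised in the gas phase, and a solvent model enters by single-point energies on them; barriers are heights above the reactant at its lowest located minimum. In the gas phase this step's barrier is 35.0 kcal/mol; in a conductor-like polarizable continuum model of toluene it is 33.5 kcal/mol, a shift of -1.5 kcal/mol with the change of medium. Among the steps counted for the class, 96 in all, eight of ten shifts lie from -2.4 kcal/mol to -1.4 kcal/mol, around a median of -1.7 kcal/mol; this step, itself counted, lies within that span. As for a further step of this class, the barrier in the conductor-like model of toluene is estimated as the one in the gas phase less 1.7 kcal/mol; that estimate has a margin of 0.7 kcal/mol, the span's greatest distance from the median; the margin takes up the spread of the shift: how near a continuum model comes to a real solvent is another matter. Taking this step as the case, 35.0 kcal/mol less 1.7 kcal/mol is 33.3 kcal/mol, beside 33.5 kcal/mol computed in the conductor-like model of toluene, and that leaves 0.2 kcal/mol, inside the margin; had nothing been taken off, 1.5 kcal/mol would lie between the two.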